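A chlorophenyl ring stands on one side and a cyclopropyl ring on the other: these are the groups on the reacting atoms in `Clc1ccc(/[CH:5]=[S+:3]/[O-:4])cc1.C1CC1[C:8]#[CH:6]>>Clc1ccc([C@@H:5]2[S:3][O:4][CH:6]=[C:8]2C2CC2)cc1`.

As drawn, from left to right, this step is a 1,3-dipolar cycloaddition of a sulfine (a thiocarbonyl oxide) to an alkyne.

What does the sulfine carry? Its carbon, C5, bears the chlorophenyl ring, with the chlorine para to C5, and one hydrogen. C5 is double-bonded to S3, which bears a formal positive charge. O4 is singly bonded to S3 and bears a formal negative charge. The chain C5, S3, O4 is the dipole of this step.

What does the alkyne carry? C8 and C6 are joined by a triple bond. C8 bears the cyclopropyl ring, a carbocycle of three atoms, and C6 bears a hydrogen, which makes this a terminal alkyne.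

Which new bonds are needed? There are two. C5-C8 forms between the sulfine carbon and the alkyne carbon with the cyclopropyl ring. O4-C6 forms between the sulfine oxygen and the terminal alkyne carbon. Each end of the dipole thus takes one alkyne carbon, and the two rings end up on neighbouring carbons.

What happens to the multiple bonds? C5-S3 drops to a single bond in the same step. C8-C6 drops to a double bond.

What is new in the product, `Clc1ccc([C@@H:5]2[S:3][O:4][CH:6]=[C:8]2C2CC2)cc1`? It holds a five-membered ring of C5, S3, O4, C6 and C8, and both formal charges are gone. C5 is now a stereocentre, bearing the chlorophenyl ring, its hydrogen, S3 and C8. C6 bears O4 and its hydrogen, and C8 bears C5 and the cyclopropyl ring.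

B3LYP-D3(BJ)/def2-SVP, gas phase, for energies, geometries and harmonic frequencies alike; in this class two molecules meet at the saddle point, and both barriers count from the separated molecules.

The energy that vibrations keep at absolute zero, the zero-point energy, differs between starting point and saddle point: that difference is added.

The barrier goes from 10.1 kcal/mol in electronic energy to 11.3 kcal/mol with zero-point energy: by +1.2 kcal/mol.

In the 615 reactions counted for this class the median correction is +1.0 kcal/mol, four in five from +0.7 kcal/mol to +1.3 kcal/mol.

A margin of 0.3 kcal/mol around the electronic barrier plus 1.0 kcal/mol took in at least four in five of these reactions: keep it for a further reaction.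

Here: 10.1 kcal/mol plus 1.0 kcal/mol makes 11.1 kcal/mol, against 11.3 kcal/mol computed: 0.2 kcal/mol apart, inside the margin. The def2-SVP basis is too small for the bonds of oxidised sulfur. On the same geometries the more reliable ωB97M-V/def2-TZVP gives this step an electronic barrier of 20.0 kcal/mol.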